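`C[N+:3](=[CH2:5])[N-:6]C(=O)c1ccccc1.[CH:2]#[CH:4]>>C[N:3]1[CH2:5][CH:2]=[CH:4][N:6]1C(=O)c1ccccc1`

`COC(=O)[N-:6][N+:3](C)=[CH2:5].[CH:2]#[CH:4]>>COC(=O)[N:6]1[N:3](C)[CH2:5][CH:2]=[CH:4]1`

The pair shown is made of two reactions of a single class: each time, from left to right as drawn, a 1,3-dipolar cycloaddition of an azomethine imine to an alkyne.

The one change between the two drawings is the group on the carbonyl carbon: a phenyl ring in the phenyl member, a methoxy group in the methoxy member. The left-hand side of each reaction has two molecules. One is acetylene, its carbons labelled C2 and C4. The other is an open-chain azomethine imine: N3 carries a methyl group and a positive charge and is double-bonded to the methylene carbon C5, while N6, joined to N3, carries a negative charge and the carbonyl group. The right-hand side of each reaction is one neutral molecule with a five-membered ring holding two nitrogens side by side. Two bonds are new there, C5-C2 and N6-C4. No bond is broken outright, but C5-N3 is double on the left and single on the right, and C2-C4 is triple on the left and double on the right. The formal charges on N3 and N6 are gone on the right. On both sides the changed group sits further off: it is bonded to the carbonyl carbon, and that carbon is bonded to N6, an atom whose bonds change.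

Reaction energies are ranked with their signs, the more negative being the lower, and not ranked at 1.0 kcal/mol or less apart; for both members the reaction energy is taken between the separate, relaxed molecules of the two sides, right-hand side less left-hand side; neither the kind of energy nor the level changes: each number is an electronic reaction energy at B3LYP-D3(BJ)/def2-SVP; the same structures, those optimised in the gas phase, are used in both media. The reaction energies in the gas phase are -63.0 kcal/mol (the phenyl member) and -69.9 kcal/mol (the methoxy member); the methoxy member's reaction energy is the lower of the two, by 6.9 kcal/mol. In a conductor-like polarizable continuum model of toluene the reaction energy of the phenyl member is -60.1 kcal/mol and that of the methoxy member -66.4 kcal/mol: the methoxy member is lower in reaction energy by 6.3 kcal/mol. The methoxy member's reaction energy less the phenyl member's equals the energy of an exchange on paper, in which the methoxy member's reaction runs forwards and the phenyl member's backwards. The step from the gas phase to the conductor-like model of toluene changes the reaction energy of the phenyl member by +2.9 kcal/mol and that of the methoxy member by +3.5 kcal/mol; with its sign, the difference is -6.9 kcal/mol before and -6.3 kcal/mol after the change, 0.6 kcal/mol apart. Within the class (263 counted pairs from 257 reactions), a reaction energy shifts by 3.1 kcal/mol in the median, a difference by 0.3 kcal/mol (sizes only); eight in ten differences change by 0.7 kcal/mol at most; a lower member is named in the gas phase in 197 pairs; in the conductor-like model of toluene that member stays lower in 191, gives way in none, and the call is too close in 6; the pairs counted for the class include this pair. On a further pair from this class, take the difference in the conductor-like model of toluene to be its value in the gas phase: within 0.7 kcal/mol of that value eight times out of ten; the ranking is kept in 191 of 197 ranked pairs; single reaction energies are shifted at least twice as much, 3.1 kcal/mol against 0.3 kcal/mol in the median; the accuracy of the continuum model is not what these counts test. In this pair the difference changes by 0.6 kcal/mol, within the rule's 0.7 kcal/mol; in the gas phase as in the conductor-like model of toluene, the lower reaction energy belongs to the methoxy member.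

How often such an estimate holds was counted on some computed cases of the class; for further cases it may hold less often.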